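What happens to the bonds in this reaction, and how high is its barrier?

Begin with the ring of five reacting atoms at the saddle point of this reaction: `CC(=O)/[CH:8]=[N+:9](/C)[O-:5].C[C:2]([N+](=O)[O-])=[CH2:4]>>CC(=O)[C@@H:8]1[N:9](C)[O:5][CH2:4][C@@:2]1(C)[N+](=O)[O-]`. Three of those atoms come from the left-hand molecule, the chain C8, N9, O5, and two come from the other molecule, C2 and C4. Take the chain slowly. C8 carries one hydrogen and an acetyl group and is double-bonded to N9. N9 bears a methyl group and a formal positive charge. O5, singly bonded to N9, bears a formal negative charge. The chain therefore has two ends, C8 and O5, and each of them takes a new bond in the product.

Now the other molecule. C2 carries a methyl group and a nitro group, and C4 is a methylene end, joined to C2 by a double bond. Two ends meet two ends. In the product as drawn, C8 is joined to C2 and O5 is joined to C4, so the chain closes on itself. Two bonds form, C8-C2 and O5-C4, and none breaks. C8-N9 drops to a single bond, and C2-C4 drops to a single bond. N9-O5 is drawn single on both sides. The formal charges on N9 and O5 are gone in the product as drawn, and the nitro group keeps its own. The product is a five-membered ring of C8, N9, O5, C4 and C2, and C8 and C2 are stereocentres in it. The transition state of this step is endo, with the acetyl carbonyl group s-trans to the reacting C8-N9 double bond.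

No structure was relaxed in a solvent: each number there rests on single points at the gas-phase geometries and is set against the gas phase; energies are electronic, at B3LYP-D3(BJ)/def2-SVP, the barrier counted from the complex of the two partners; 0.5 kcal/mol or less counts as about the same.

The calculation gives this step a barrier of 15.4 kcal/mol in the gas phase.

C8 keeps its acetyl group and C2 its nitro group on both sides of the step.

For acetonitrile, the conductor-like model lowers the barrier by 1.2 kcal/mol; SMD lowers it by 1.5 kcal/mol.

N9 keeps its methyl group as drawn.

For toluene, the conductor-like model lowers the barrier by 0.6 kcal/mol; SMD lowers it by 0.4 kcal/mol: the second counts as about the same as in the gas phase.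

Of the two solvents in the conductor-like model, acetonitrile gives the lower barrier, by 0.6 kcal/mol.

The charges are IAO charges.

The labelled atoms are C8, N9 and O5 of the one molecule and C2 and C4 of the other, and at them C8-C2 and O5-C4 form, and C8-N9 and C2-C4 drop to single bonds.

At the transition state the labelled atoms bear 0.49 e less charge, signs aside, than at the reactant end of the path.

Of every 100 steps computed alike whose labelled atoms bear over 0.10 e less charge, signs aside, at the transition state, acetonitrile in the conductor-like model lowers the barrier in 31, leaves it about the same in 36 and raises it in 33: this step is one of the 31 with the lower barrier; in SMD acetonitrile lowers this step's barrier.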